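The forecaster could see the two drawn structures, the list of bonds that change, and the method that would be applied. It could see no energy, no length and no picture of the saddle point. The starting material is `C[C:3]1([C-:1]=[NH2+:7])C(=O)N[CH2:9]1`, and the product is `C[C:3]1=[C:1]([NH2:7])[CH2:9]NC1=O`.

Reading the drawings is simple enough. C3 is a quaternary carbon in a four-membered lactam ring. It carries a methyl group, the ring carbonyl carbon, the ring methylene C9 and the side-chain carbon C1. C1 is drawn with a negative formal charge and a double bond to N7, which is drawn with the positive charge. In the step C9-C3 breaks and C9-C1 forms, so the methylene carbon moves from one carbon to its neighbour and the ring goes from four members to five. On the product side the formal charges are gone. C1-N7 drops to a single bond, and C1-C3 rises to a double bond. The three reacting carbons make up a three-membered ring at the transition state.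

From these structures the forecaster reasoned that opening the small ring and cancelling the two formal charges would both release energy along the way. It expected the step to give off a great deal of energy for that reason. The forecaster argued that the methyl group and the carbonyl on C3 would steady that carbon while it lets go of C9. It thought that the positively charged nitrogen next to C1 would help to handle the electron pair travelling with the migrating carbon. The forecaster judged that a shift of this kind onto a negatively charged carbon should carry some cost of its own. Weighing these points, it guessed a rather easy climb. Since the step should release so much energy, the forecaster expected the saddle point to come early, with the old bond stretched only in part and the new bond still long, C9 bridging both carbons.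

Now to the calculation, geometry before energy. It finds a saddle point with a single imaginary frequency of 594i cm-1, and along the path the bonds change in one stage. At that point the migrating carbon shows lengths of 2.06 Å for C9-C1 and 1.94 Å for C9-C3 at the transition state. For reference, the calculation gives C9-C3 at 1.57 Å at the reactant end of the path, and it gives C9-C1 at 1.51 Å at the product end of the path. A word on bookkeeping: bond orders are Wiberg bond orders in the IAO basis and charges are IAO charges, at B3LYP-D3(BJ)/def2-SVP. By that measure, C9-C3 has made 44% of its change in bond order at the transition state, and C9-C1 has made 33% of its change in bond order. The two flanking bonds have also moved from their drawn values, and the calculation gives a C1-N7 bond order of 1.42 and a C1-C3 bond order of 1.28.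

The question of height comes next. For the energies, barriers are counted from the minimum at the reactant end of the path; unless something else is named they are given in electronic energy, in the gas phase, at ωB97M-V/def2-TZVP//B3LYP-D3(BJ)/def2-SVP. The calculation gives a barrier of 30.3 kcal/mol in electronic energy above the minimum at the reactant end of the path at ωB97M-V/def2-TZVP//B3LYP-D3(BJ)/def2-SVP in the gas phase. Changing the functional is a quick check, and on this one geometry the barrier in electronic energy above the minimum at the reactant end of the path in the gas phase comes to 29.1 kcal/mol at B3LYP-D3(BJ)/def2-SVP, 29.5 kcal/mol at M06-2X/def2-TZVP and 30.3 kcal/mol at ωB97M-V/def2-TZVP. For the whole step the calculation gives a reaction energy of -55.4 kcal/mol in electronic energy between the minima at the two ends of the path at ωB97M-V/def2-TZVP//B3LYP-D3(BJ)/def2-SVP in the gas phase.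

That leaves the four items to be settled one by one. On the height of the climb, the blind forecast of 10.0 kcal/mol for the barrier in electronic energy above the minimum at the reactant end of the path at ωB97M-V/def2-TZVP//B3LYP-D3(BJ)/def2-SVP in the gas phase came out 20.3 kcal/mol too low. On where the saddle point lies along the path, the blind forecast that the transition state would be early holds: the saddle point is early. On the new bond, the blind forecast of 2.15 Å for C9-C1 at the transition state came out 0.09 Å too long, which counts as a hit. On the old bond, the forecast of 1.95 Å for C9-C3 came out 0.01 Å too long, which counts as a hit.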